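We start with the drawn structures on the board: `c1[nH]c(cc1)-c1ccccc1O[CH2:1]C1NCCN=1.c1ccc2c(c1)C(=O)[N:9](C2=O)[O:6]>>N1CCN=C1[CH:1]Oc1c(-c2[nH]ccc2)cccc1.c1ccc2C(=O)[N:9]([OH:6])C(c2c1)=O`. On the left, C1 is a methylene carbon bonded to the ether oxygen and to a carbon of the five-membered ring that holds two nitrogens. In the phthalimide oxyl beside it, O6 sits on N9. On the right, the former H1 is bonded to O6 and C1 keeps one hydrogen. So C1-H1 breaks and H1-O6 forms.

This is a hydrogen atom transfer to the phthalimide N-oxyl radical.

The forecaster was given the drawings, the bonds that change, the method and the questions, but no number. The forecaster reasoned that the ether oxygen and the neighbouring carbon-nitrogen double bond would both stabilise the carbon radical. It reasoned that the carbon-hydrogen bond should be clearly weaker than an ordinary benzylic one. The forecaster expected the oxygen-hydrogen bond in the hydroxy imide to be moderately strong. The forecaster concluded that the step should be mildly exothermic or close to thermoneutral. It thought the electrophilic oxyl should gain some polar stabilisation from the ether oxygen at the transition state. The forecaster reasoned that loss of zero-point energy in the stretching bond would lower the barrier, and that the tighter transition state would add only a small entropic penalty. The forecaster concluded with one figure for the free energy barrier.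

For the geometry, the forecaster pictured a nearly central hydrogen. It reasoned that a central transfer would normally show the carbon distance somewhat longer than the oxygen distance, and that the exothermicity should narrow this gap. The forecaster expected C1-H1 to be slightly longer than H1-O6 at the saddle point.

Now we turn to the calculation. The neural network potential OrbMol v2 provided both geometries and energies. The potential approximates ωB97M-V with def2-TZVPD. The electronic energies were corrected by a small network trained on related steps at the potential's target DFT level. Gas-phase free energy (low modes after Grimme, 298 K, 1 atm) is meant, counted from the two partners' complex.

On the left of the board we write down a C1-H1 distance of 1.09 Å at the start of the path, and beside it an N9-O6 distance of 1.25 Å at the reactant end. How high is the climb? We write up a barrier that comes to 36.9 kcal/mol. The blind guess of 11.0 kcal/mol for the barrier turned out 25.9 kcal/mol too low. Just one starting conformer and arrangement of the partners was followed.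

The right of the board gets an H1-O6 distance of 1.00 Å at the product end, and next to it an N9-O6 distance of 1.36 Å at the path's end. Between the two sides stands the saddle point, and we fill it in bond by bond. We begin with N9-O6 measuring 1.32 Å at the saddle. Then we have H1-O6 at 1.32 Å at the saddle. The guess of 1.24 Å for H1-O6 was 0.08 Å too short. For the carbon side we have C1-H1 at 1.25 Å in the transition structure. The guess of 1.27 Å for C1-H1 proved 0.02 Å too long. The guess that C1-H1 would be slightly longer than H1-O6 at the saddle did not hold. Not drawn is a hydrogen bond at the end, from the former H1 to an imine nitrogen. A hydrogen bond that is not drawn joins a hydrogen on nitrogen that stays on its atom to a carbonyl oxygen (two bonds from N9) at the end. Thermal terms were taken from the uncorrected potential.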